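`COc1cccc2c(-c3ccc(O)cc3O)cc(-c3c(O)c4c(OC)cc[cH:3][c:5]4[c:8](-[c:2]4[cH:6]cc(O)c[c:9]4[OH:4])[cH:7]3)c(O)c12`

We begin at C8-C2, the single bond that ties a naphthalene unit to a benzene ring carrying hydroxy groups at C9 and at the carbon opposite C2. The whole molecule is this one: `COc1cccc2c(-c3ccc(O)cc3O)cc(-c3c(O)c4c(OC)cc[cH:3][c:5]4[c:8](-[c:2]4[cH:6]cc(O)c[c:9]4[OH:4])[cH:7]3)c(O)c12`. What happens here is the passage of two joined aromatic rings through a common plane. The rest of the frame, a second naphthalene with its own dihydroxyphenyl ring, hangs on the carbon beside C7, and each naphthalene also carries a hydroxy group and a methoxy group. Both geometries and energies were produced by the neural network potential OrbMol v2. We sketch the axis across the board, with C5 and C7 at its left end and C6 and C9 at its right end. Next to the axis, C7 bears a hydrogen, C5 belongs to a fused ring, C6 bears a hydrogen and C9 bears a hydroxy group. On the sketch we mark H3 on the ring carbon bonded to C5, H6 on C6, and O4 as the oxygen on C9. Which atoms meet as the rings go through the plane? In the flat form C5 lines up with C6, and C7 with C9. Only this passage was computed, not the one that brings C5 past C9. How tight do those meetings get? Where C5 passes C6, H3···H6 closes to 1.65 Å in the transition structure, and where C7 passes C9, the nearest approach is H7···O4 at 2.01 Å. How far from the plane do the rings stand at our three points? The twist about C8-C2 reads 14° at the transition state, against about 75° before the turn and about 70° after the turn. The dihedral angle C5-C8-C2-C9 measures 161° at the saddle point. Does the framework around the axis give way as well? C8-C2 goes from 1.49 Å before the turn to 1.51 Å at the saddle and to 1.49 Å after the turn. The angle C5-C8-C2 passes from 121° through 126° in the transition structure to 121°. What does the passage cost, and do the two ends sit level? Gas-phase electronic energy is meant, measured from the starting minimum. We read off a climb of 18.5 kcal/mol to the saddle point. The path began from one initial conformer. The end minus the start comes to 0.3 kcal/mol, and the two count as level. The potential was built to copy ωB97M-V/def2-TZVPD.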